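The forecaster saw the two structures, the bonds that change, the level and the medium. It saw no energy, no length and no bond order from the calculation. A synthetic chemist starts from the same place, with the drawing.

The step as drawn is `Br[C:3]([CH:5]=[CH2:8])=[CH2:4].Fc1cccc([CH:6]=[O:2])c1>>Fc1cccc([C@@H:6]2[CH2:8][CH:5]=[C:3](Br)[CH2:4][O:2]2)c1`. The step drawn here, read from left to right, is a hetero-Diels-Alder reaction of a diene with a heterodienophile. Partner A is `[CH2:8]=[CH:5][C:3](=[CH2:4])Br`, which bears C3, C4, C5 and C8, and partner B is `[O:2]=[CH:6]c1cccc(F)c1`, which bears O2 and C6.

Reading the drawing, C8 bonds to the carbonyl carbon C6 and O2 closes onto C4. C8-C6 and C4-O2 are the two new bonds, and a six-membered ring closes. In the product C5-C3 has become a double bond, while C8-C5, C3-C4 and C6-O2 have each dropped to a single bond. The bromine stays on C3 and the fluorinated ring stays on C6.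

The forecaster reasoned that partner A would be a mild electron donor and that partner B would be the electron-poor side. It thought that the fluorine on the ring should make C6 more electrophilic. The forecaster reasoned that the main interaction should run between C8 and C6. It expected O2 to be the less reactive end of the carbonyl. The forecaster expected C8-C6 to be the shorter of the two forming bonds at the transition state and expected C4-O2 to stay clearly longer.

On the energy, the forecaster reasoned that a carbonyl would be a poor two-atom partner. It assumed that the ring on C6 would give up some conjugation as that carbon rehybridized. It expected no real activation from the bromine. The forecaster concluded that the step should be sluggish, with a barrier above those of ordinary carbon-carbon cycloadditions. The forecaster pictured a central transition state, with both forming bonds still long and the diene only partly bent.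

Now to the calculation, which follows the exo path. Its saddle point has a single imaginary frequency of 559i cm-1.

The carbon-carbon side comes up for inspection with a C8-C6 distance of 2.15 Å at the transition state. The forecast of 2.05 Å for C8-C6 is 0.10 Å shorter than the calculated value and counts as a hit. The oxygen side shows a C4-O2 distance of 1.92 Å. The forecast of 2.35 Å for C4-O2 is 0.43 Å longer than the calculated value. The guess that C8-C6 would be the shorter of the two forming bonds does not hold: C4-O2 is the shorter one. For comparison, the finished ring has a C8-C6 distance of 1.54 Å at the product end of the path and a C4-O2 distance of 1.41 Å.

Distances alone leave open how far each bond has come, and that question needs a definition: by bond order is meant the Wiberg bond order in the IAO basis, by charge the IAO charge, at B3LYP-D3(BJ)/def2-SVP. The two new bonds show a C8-C6 bond order of 0.41 at the transition state and a C4-O2 bond order of 0.43. C8-C6 stands at 42% of its change in bond order, and C4-O2 stands at 45% of its change in bond order. The two forming bonds have made 43% of their change in bond order on average. As for the look of the saddle point, the blind forecast that the transition state would be central holds: the saddle point is central.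

The remaining bonds of the ring show a C5-C3 bond order of 1.41 at the transition state, a C8-C5 bond order of 1.44 and a C3-C4 bond order of 1.40. The carbonyl has a C6-O2 bond order of 1.41. At the transition state, C4-O2 and C8-C6 are about equally far along, with a synchronicity of 0.97 at the transition state. Along the path the bonds change in one stage.

The last question is the price of the step. For the energies, the level is ωB97M-V/def2-TZVP//B3LYP-D3(BJ)/def2-SVP in the gas phase, the energies are given in electronic energy and a barrier is counted from the separated molecules, unless something else is named. Across the whole step the calculation places a reaction energy of -25.7 kcal/mol in electronic energy between the separate, relaxed molecules of the two sides at ωB97M-V/def2-TZVP//B3LYP-D3(BJ)/def2-SVP in the gas phase. On the cost of reshaping the two molecules, the electronic distortion energy of partner B at B3LYP-D3(BJ)/def2-SVP in the gas phase, 11.5 kcal/mol, is smaller than that of partner A, 27.5 kcal/mol. Once they are reshaped, the two partners have an electronic interaction energy of -16.5 kcal/mol between the two distorted partners at the transition state at B3LYP-D3(BJ)/def2-SVP in the gas phase. The 27.5 kcal/mol of electronic energy to distort partner A, the 11.5 kcal/mol of electronic energy to distort partner B and the electronic interaction energy of -16.5 kcal/mol between them add up to the barrier of 22.5 kcal/mol in electronic energy above the separated molecules at B3LYP-D3(BJ)/def2-SVP in the gas phase. The final figure for the climb is a barrier of 27.8 kcal/mol in electronic energy above the separated molecules at ωB97M-V/def2-TZVP//B3LYP-D3(BJ)/def2-SVP in the gas phase. The blind forecast of 29.0 kcal/mol for the barrier in electronic energy above the separated molecules at ωB97M-V/def2-TZVP//B3LYP-D3(BJ)/def2-SVP in the gas phase lies 1.2 kcal/mol over the calculated value and counts as a hit.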